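What could the forecaster see, and what not? It had the two reactants, `C[CH:5]=[O:4]` and `C=[CH:1][C:2](N)(O)[OH:6]`, the two products, `C=[CH:1][CH:5](C)[OH:4]` and `N[C:2](O)=[O:6]`, and the list of bonds that change. It had no number from any calculation.

What do the drawn structures say? C5-C1 forms and O4-H6 forms, while C1-C2 breaks and O6-H6 breaks. The vinyl carbon C1 is bonded to C2 in the reactant and to C5 in the product. The hydrogen H6 sits on O6 in the reactant and on O4 in the product. The reacting atoms C1, C2, O6, H6, O4 and C5 make a ring of six atoms at the saddle point.

How high did the forecaster think the barrier would be? The forecaster reasoned that C1 attacks through the same carbon that loses its bond, so that a carbon-carbon sigma bond would have to be handed over directly at some cost. It thought a vinyl anion a poor leaving group. Against this, the forecaster argued that the amino and hydroxyl groups on C2 would support the developing carbonyl group of the carbamic acid, and that the proton transfer would activate the aldehyde. The barrier was expected to be high, though eased by these helpers.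

What geometry did it picture? The forecaster reasoned that alkoxide character on O6 would push the vinyl group out, and that a protonated O4 would make C5 electrophilic. The proton should therefore be shared between the two oxygens or sit closer to O4. The forecaster pictured C1 bridging the two carbons, with the new carbon-carbon contact still long. From an advanced proton, a partly transferred carbon and a release of energy, the forecaster concluded that the transition state would be central.

The saddle point and the energies are the RGD1 data set's: electronic energies at B3LYP-D3/TZVP in the gas phase, each side as the set optimised it, each molecule on its own. The set assigned the saddle point to this reaction with a trained classifier and reports no path followed from it at a DFT level. Bond orders (Wiberg, IAO basis) and IAO charges are ours, at B3LYP-D3(BJ)/def2-SVP on the set's geometries.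

How long is the new carbon-carbon contact? The optimised saddle point has C5-C1 measuring 2.08 Å at the transition state, and the forecast of 2.10 Å for C5-C1 is 0.02 Å longer than the calculated value and counts as a hit.

Where is the proton? The same structure shows O6-H6 measuring 1.01 Å and O4-H6 measuring 1.64 Å. On that second distance, the forecast of 1.15 Å for O4-H6 is 0.49 Å shorter than the calculated value.

How high is the climb? The calculation gives a barrier of 39.1 kcal/mol above the separate reactants; the blind forecast of 40.0 kcal/mol for the barrier lies 0.9 kcal/mol over the calculated value and counts as a hit. Beside it stands a reaction energy that comes to -16.1 kcal/mol. The way back has a reverse barrier above the separate products that comes to 55.1 kcal/mol.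

How far have the bonds come? For the carbon pair, C5-C1 has made 44% of its change in bond order at the transition state, and C1-C2 has made 59% of its change in bond order. For the proton pair, O4-H6 has made 17% of its change in bond order, and O6-H6 has made 19% of its change in bond order. On average the four forming and breaking bonds stand at 35% of their change in bond order. As to the look of the saddle point, the blind forecast that the transition state would be central does not hold: this is an early transition state. A second calculation, at the more reliable ωB97M-V/def2-TZVP//B3LYP-D3(BJ)/def2-SVP and with each molecule at its lowest located minimum, gives this step a forward barrier of 44.9 kcal/mol and a reaction energy of -24.8 kcal/mol.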